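`CC(=O)[N-:2]/[N+:9](C)=[N:3]/C.c1ccc([C:1]#[CH:4])nc1`

The ring in which the bonds change has five atoms, N2, N9, N3, C1 and C4, and all five stand in this reaction: `CC(=O)[N-:2]/[N+:9](C)=[N:3]/C.c1ccc([C:1]#[CH:4])nc1>>CC(=O)[N:2]1[N:9](C)[N:3](C)[C:1](c2ccccn2)=[CH:4]1`. Three of them make up a chain of three nitrogens in one molecule. N2 at one end of the chain carries a formal negative charge and an acetyl group. N9 in the middle carries a formal positive charge and a methyl group. N3 at the other end carries a methyl group and is joined to N9 by a double bond. The other molecule is a pyridine ring with a carbon-carbon triple bond on the ring carbon next to the ring nitrogen. C1 is the carbon of the triple bond attached to the pyridine ring, and C4 is the outer carbon, which carries a hydrogen. When the two molecules meet, two bonds form and none breaks: N3 joins C1 in the new bond N3-C1, and N2 joins C4 in the new bond N2-C4. N3-N9 drops to a single bond, and the triple bond C1-C4 drops to a double bond. The product holds a new ring of five atoms, three nitrogens and two carbons, and the formal charges on N2 and N9 are gone.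

46 reactions that we have computed ourselves make up a card (a summary in numbers, counted over reactions of one class) of this reaction's class: each is, as drawn, a 1,3-dipolar cycloaddition of an azimine to an alkyne; these reactions all pair an azimine that bears methyl groups on its middle nitrogen and one end nitrogen and a group on the other, with a terminal alkyne; the card takes, of each reaction, the path that bonds the substituted carbon of the alkyne to the methyl-bearing end nitrogen of the dipole; their size: 15 to 19 non-hydrogen atoms in all. At ωB97M-V/def2-TZVP//B3LYP-D3(BJ)/def2-SVP in the gas phase, all energies are electronic; a barrier counts from the separated molecules. The barriers on the card centre on a median of 13.3 kcal/mol and, for eight of ten, stay between 10.8 kcal/mol and 17.9 kcal/mol. The card checks itself: one member is left out and estimated by the median of the rest, and so each in turn; the mean miss is 2.4 kcal/mol, and for 48% of the members the estimate comes within two kcal/mol. The estimate for this reaction is 13.3 kcal/mol: the median of the members beside it. The barrier that the calculation finds for this reaction is 8.5 kcal/mol. Of the card's barriers eight in ten fill a range, and this one lies under its lower end. The estimate came out 4.8 kcal/mol too high, a miss larger than the card's mean error of 2.4 kcal/mol. At the saddle point, for N3-C1 the card's middle eight tenths run from 2.08 Å to 2.27 Å, the card's estimate is 2.13 Å, the calculated length 2.31 Å; for N2-C4 the card's middle eight tenths run from 2.05 Å to 2.25 Å, the card's estimate is 2.16 Å, the calculated length 2.03 Å. In the calculation N3-C1 is the longer of the two forming bonds; the estimate has them equally long to within 0.03 Å.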